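The ring of atoms in which the bonds change belongs to the saddle point of this reaction: `C/C(O)=C(C)\N=[CH:8]\[NH2:6]>>C/C(O)=C(/C)N=[C:8]=[NH:6].[H][H]`. The class of this step gathers steps that start from one molecule, drawn from two public data sets and recomputed at one level, in each of which, as here, a hydrogen-hydrogen bond forms, a carbon-hydrogen bond breaks, a hydrogen-nitrogen bond breaks and a carbon-nitrogen single bond becomes a double bond. The sorting looks at the changing bonds and at which of them share an atom, at nothing beyond in the molecule; the members hold up to 8 non-hydrogen atoms. That ring has four atoms at the transition state: C8, N6, H6 and H8.

Now the drawing, for my own later use. The reactant is one open-chain molecule built round a carbon-carbon double bond. One carbon of that double bond bears a methyl group and a hydroxyl group; the other bears a methyl group and an unlabelled nitrogen. This nitrogen is double-bonded to C8. C8 carries H8 and is single-bonded to N6, which makes it the one carbon of the chain bonded to two nitrogens. N6 is the end of the chain: it carries H6 and one further hydrogen, and no other heavy atom. Worth noting that H8 and H6 sit on neighbouring atoms, with the C8-N6 link between them.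

The changes: C8-H8 breaks, N6-H6 breaks, H6-H8 forms, and N6-C8 rises to a double bond. Two molecules come out. One is dihydrogen, made of H8 and H6. The other is a chain in which C8 bears no hydrogen and stands between two double bonds, one to the unlabelled nitrogen and one to N6, and N6 now bears a single hydrogen.

One level throughout, B3LYP-D3(BJ)/def2-SVP, geometries and harmonic frequencies included; 298.15 K, an ideal gas at 1 atm; in this class one molecule passes through the saddle point; each barrier is taken from the minimum at the reactant end of the path. A Gibbs free energy of activation adds to the electronic barrier the changes in zero-point energy, thermal enthalpy and, times minus the temperature, entropy. This step has an electronic barrier of 87.9 kcal/mol; in free energy it stands at 78.9 kcal/mol: a correction of -9.0 kcal/mol. One molecule keeps its translation and nearly all its rotation: the entropy term alone comes to -1.6 kcal/mol. Over 50 counted steps of the class: a median correction of -7.0 kcal/mol, -8.6 kcal/mol to -6.2 kcal/mol for four in five; this step's correction lies under that range. With only the electronic barrier of a further step in hand: take off 7.0 kcal/mol, keep 1.6 kcal/mol as margin; at least four of five counted steps lay inside. 87.9 kcal/mol less 7.0 kcal/mol leaves 80.9 kcal/mol; computed: 78.9 kcal/mol; the gap, 2.0 kcal/mol, lies outside the margin. On the same geometries the more reliable ωB97M-V/def2-TZVP gives this step an electronic barrier of 95.7 kcal/mol.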